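How high is the barrier in each of these molecules? Time to turn to the drawings and read them atom by atom. The step, each time, is the passage of two joined aromatic rings through one plane.

Start with compound P: `Cc1c[c:1](C)[c:3](-[n:2]2[c:6]([S:4]CC(=O)Nc3ccc(C(N)=O)cc3Cl)nn[n:8]2)[c:5]([CH3:7])c1`. A benzene ring meets a tetrazole at N2-C3, and that benzene ring carries a further methyl group on its far edge, opposite C3. Away from the tetrazole, an arm leads through a methylene group to an amide, whose nitrogen holds another benzene ring with a chlorine and a primary carboxamide on it. Around N2-C3 of compound P, C1 bears a methyl group, C5 bears a methyl group, C6 bears a sulfur substituent and N8 is bare. At the top C6 of compound P faces C5 and N8 faces C1. The angle between the two ring planes of compound P goes from about 85° at the outset to 2° at the top and to about 85° at the finish. At the top S4···H7 of compound P is down to 2.48 Å.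

Compound Q is next: `O=C(O)[C@H]1CNC[C@@H](CCN/N=C/[c:11]2sc[cH:14][c:9]2-[c:15]2[cH:10]ccc[c:16]2[CH3:12])C1`. Here C15-C9 joins a benzene ring to a thiophene, and the ring sulfur of the thiophene is bonded to C11. Out along the chain from the thiophene come a hydrazone, an ethylene link and a piperidine ring bearing a carboxylic acid. Next to the axis of compound Q, C16 bears a methyl group, C10 bears a hydrogen, C11 bears an alkene or imine carbon and C14 bears a hydrogen. In the flat form of compound Q C16 lines up with C14, and C10 with C11. The twist about C15-C9 of compound Q reads 4° at the top, against about 65° at the outset and about 60° at the finish. The nearest approach on that side of compound Q is H12···H14 at 1.95 Å.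

Last comes compound R: `Cc1nc(NC2CCS(=O)(=O)CC2)[n:17][c:24](-[n:23]2[c:21]([CH3:20])nc[cH:22]2)[c:19]1[N+:18](=O)[O-]`. N23-C24 ties an imidazole, through a ring nitrogen, to a pyrimidine. Farther round, the pyrimidine holds a methyl group and an amino link to a saturated ring containing a sulfone. Around N23-C24 of compound R, C22 bears a hydrogen, C21 bears a methyl group, N17 is bare and C19 bears a nitro group. At the top C21 of compound R faces N17 and C22 faces C19. The twist about N23-C24 of compound R reads 2° at the top, against about 40° at the outset and about 40° at the finish. C19-N18 of compound R turns as well on the way. The nearest approach on that side of compound R is H20···N17 at 2.60 Å.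

How do the barriers rank? Barriers are gas-phase electronic energies above the starting form. In place of DFT stands OrbMol v2, a neural network potential whose teacher was ωB97M-V/def2-TZVPD; each barrier comes from one starting conformer only. The path runs over a saddle point 26.5 kcal/mol above the start for compound P. The two minima of compound P lie 0.4 kcal/mol apart, too little to call one the lower. The calculation then gives a 14.8 kcal/mol barrier for compound Q. The two minima of compound Q lie 0.5 kcal/mol apart, too little to call one the lower. My notes finish with a saddle point 3.7 kcal/mol above the start for compound R. 0.1 kcal/mol parts the two ends of compound R, which count as level. One saddle point was located for each; other ways were not computed. From the lowest barrier to the highest the order is compound R, compound Q, compound P. More than the nearest groups differs between them.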